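Two molecules meet in `FC(F)(F)[C:4]([CH:2]=[CH2:8])=[CH2:3].C/[N:7]=[CH:5]/c1ccncc1>>C[N:7]1[CH2:8][CH:2]=[C:4](C(F)(F)F)[CH2:3][C@H:5]1c1ccncc1`. The imine carries a pyridyl ring on C5 and a methyl group on N7. The diene carries a trifluoromethyl group on C4, and that group is the one change: the methyl member starts from `[CH2:8]=[CH:2][C:4](=[CH2:3])C` and the same imine. C4 gains no new bond. It stands next to C3, the carbon that must bond to C5, while C8 at the other end of the diene must bond to N7. Two bonds form, C3-C5 and C8-N7, and a ring of six atoms closes.

What should the change do to the barrier? The forecaster reasoned that the imine would act as the acceptor and the diene as the donor. It reasoned that a methyl group would push electron density into the diene and strengthen its interaction with the imine. It thought that a trifluoromethyl group would pull density out of the diene and make C3 a poorer nucleophile toward C5. The forecaster concluded that the methyl member would have the lower barrier and that the gap would be of a size worth naming.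

Throughout, the level is ωB97M-V/def2-TZVP//B3LYP-D3(BJ)/def2-SVP in the gas phase, the energies are given in electronic energy and a barrier is counted from the separated molecules, unless something else is named. The members are compared by their endo transition states, and the exo ones are left out. The blind forecast that the methyl member would have the lower barrier does not hold: the barrier in electronic energy above the separated molecules at ωB97M-V/def2-TZVP//B3LYP-D3(BJ)/def2-SVP in the gas phase for the methyl member, 23.4 kcal/mol, is higher than that for the trifluoromethyl member, 22.1 kcal/mol. On the size of the gap, the blind forecast of 3.0 kcal/mol for the gap by which the methyl member would lie below the other, both barriers taken in electronic energy above the separated molecules at ωB97M-V/def2-TZVP//B3LYP-D3(BJ)/def2-SVP in the gas phase, came out 4.3 kcal/mol too large.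

What is the effect of the change as one figure? Going from one member to the other, the barrier in electronic energy above the separated molecules at ωB97M-V/def2-TZVP//B3LYP-D3(BJ)/def2-SVP in the gas phase of the trifluoromethyl member lies 1.3 kcal/mol below that of the methyl member.

How far has each bond come in the two transition states? Bond orders are Wiberg bond orders in the IAO basis and charges are IAO charges, at B3LYP-D3(BJ)/def2-SVP. The group stands next to C3. The bond to ask about next is C3-C5. C3-C5 at the transition state of the methyl member, 2.36 Å, is shorter than that bond at the transition state of the trifluoromethyl member, 2.53 Å. The other new bond is C8-N7, and here C8-N7 at the transition state of the methyl member, 1.92 Å, is longer than that bond at the transition state of the trifluoromethyl member, 1.85 Å. Within each member, C8-N7 is further along than C3-C5 at the transition state of the methyl member, and at the transition state of the trifluoromethyl member, C8-N7 is further along than C3-C5. Along the path, the transition state of the methyl member is central, and the transition state of the trifluoromethyl member is early.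

What sits on the reacting atoms? At N7, the charge on N7 at the transition state of the trifluoromethyl member, -0.20 e, is more positive than that at the transition state of the methyl member, -0.24 e. Among the carbons, the two members are about the same in the charge on C3, the charge on C8 and the charge on C5, all at the transition state.

Where does the step end? The reaction energy in electronic energy between the separate, relaxed molecules of the two sides at ωB97M-V/def2-TZVP//B3LYP-D3(BJ)/def2-SVP in the gas phase for the methyl member, -33.4 kcal/mol, is higher than that for the trifluoromethyl member, -35.1 kcal/mol.

A second pair of barriers stands beside the first: the barrier in electronic energy above the separated molecules at B3LYP-D3(BJ)/def2-SVP in the gas phase for the trifluoromethyl member, 14.6 kcal/mol, is lower than that for the methyl member, 17.0 kcal/mol.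

Which distance at the transition state goes with the barrier in this pair?

In this pair the lower barrier in electronic energy above the separated molecules at ωB97M-V/def2-TZVP//B3LYP-D3(BJ)/def2-SVP in the gas phase goes with the shorter C8-N7 distance at the transition state.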